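What barrier does each of three levels of theory give for the step `CC[C@H:1]([CH2:5]c1ccco1)[O:6][C:9](SC)=[S:4]>>CC/[CH:1]=[CH:5]/c1ccco1.CS[C:9](=[O:6])[SH:4]`?

At the saddle point the reacting atoms form a ring of six atoms: C1, O6, C9, S4, H5 and C5. Reading the two sides of the equation, H5 moves from C5 to S4. The H5-S4 bond forms, the H5-C5 bond breaks, and C1-O6 breaks as well. C5-C1 rises to a double bond, which gives the alkene. O6-C9 rises to a double bond and C9-S4 drops to a single bond, which gives the second product. The furan ring on C5 and the ethyl group on C1 are present on both sides, and the methylsulfanyl group remains on C9.

As drawn, from left to right, this step is a Chugaev elimination.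

The saddle point and the minima on both sides were optimised at B3LYP-D3(BJ)/def2-SVP in the gas phase. Two further levels are single points on those structures, B3LYP/6-31G(d) and then M06-2X/6-31G(d). How high is the barrier at the level of the geometry? What does each single point give? How far does each stand from the value at the level of the geometry?

Unless something else is named, an energy here is an electronic energy at B3LYP-D3(BJ)/def2-SVP in the gas phase and a barrier is counted from the reactant at its lowest located minimum. The calculation places the saddle point at a 36.3 kcal/mol barrier above the reactant at its lowest located minimum, in electronic energy at B3LYP-D3(BJ)/def2-SVP in the gas phase. The first single point yields a 35.8 kcal/mol barrier above the reactant at its lowest located minimum, in electronic energy at B3LYP/6-31G(d)//B3LYP-D3(BJ)/def2-SVP in the gas phase. The second single point yields a 45.9 kcal/mol barrier above the reactant at its lowest located minimum, in electronic energy at M06-2X/6-31G(d)//B3LYP-D3(BJ)/def2-SVP in the gas phase.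

Now the two sides of the equation, with the levels in the same order. The level of the geometry has a reaction energy of 13.2 kcal/mol between the separate, relaxed molecules of the two sides, in electronic energy at B3LYP-D3(BJ)/def2-SVP in the gas phase. The first single point comes to a reaction energy of 6.4 kcal/mol between the separate, relaxed molecules of the two sides, in electronic energy at B3LYP/6-31G(d)//B3LYP-D3(BJ)/def2-SVP in the gas phase. The second single point comes to a reaction energy of 19.8 kcal/mol between the separate, relaxed molecules of the two sides, in electronic energy at M06-2X/6-31G(d)//B3LYP-D3(BJ)/def2-SVP in the gas phase.

That leaves the distance of each barrier from the value at the level of the geometry. For the first single point, in electronic energy in the gas phase, the change from B3LYP-D3(BJ)/def2-SVP to B3LYP/6-31G(d)//B3LYP-D3(BJ)/def2-SVP moves the barrier, counted from the reactant at its lowest located minimum, by 0.5 kcal/mol: the two values count as about the same. For the second single point, in electronic energy in the gas phase, the change from B3LYP-D3(BJ)/def2-SVP to M06-2X/6-31G(d)//B3LYP-D3(BJ)/def2-SVP raises the barrier, counted from the reactant at its lowest located minimum, by 9.6 kcal/mol. Outside that comparison, ωB97M-V/def2-TZVP, which benchmarks usually find more accurate, gives this step a barrier of 42.0 kcal/mol and a reaction energy of +12.6 kcal/mol on the same geometries.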